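What happens to this hydrogen transfer when the isobutyl group on the imine nitrogen is replaced by a 2-methoxyphenyl group?

Begin with the drawings, the isobutyl member as `FC(F)[CH2:1][OH:6].CC(C)C[N:5]=[CH2:4]>>FC(F)[CH:1]=[O:6].CC(C)C[NH:5][CH3:4]` and the 2-methoxyphenyl member as `FC(F)[CH2:1][OH:6].COc1ccccc1[N:5]=[CH2:4]>>FC(F)[CH:1]=[O:6].COc1ccccc1[NH:5][CH3:4]`. Both members start from the same alcohol, `[OH:6][CH2:1]C(F)F`. Its carbon C1 carries H1, O6 and a difluoromethyl group, and O6 carries H6. In each imine, C4 is the methylene end, double-bonded to N5. The group that varies sits directly on N5, a reacting atom. In one member it is attached through a methylene carbon, and in the other through a ring carbon with the methoxy group on the neighbouring ring carbon. In the same step, H1-C4 and H6-N5 form, and H1-C1 and O6-H6 break. C1-O6 rises to a double bond and C4-N5 drops to a single bond.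

The forecaster reasoned that the two fluorines would make C1 release H1 reluctantly. It concluded that the demand of the imine for electrons would decide the comparison. It expected conjugation of the aryl ring with the carbon-nitrogen double bond to lower the accepting orbital on C4 and to spread the arriving charge. The forecaster thought that the ring would weaken N5 as a base, and that the ortho methoxy group would offset this by holding the cyclic arrangement together. It expected the same conjugation in the starting imine to cancel part of the gain. The forecaster judged that the aryl imine would be the better acceptor overall and that the 2-methoxyphenyl member would have the lower barrier.

Unless something else is named, an energy here is an electronic energy at ωB97M-V/def2-TZVP on geometries from B3LYP-D3(BJ)/def2-SVP in the gas phase and a barrier is counted from the separated molecules. On the direction of the change, the blind forecast that the 2-methoxyphenyl member would have the lower barrier holds: the barrier in electronic energy above the separated molecules at ωB97M-V/def2-TZVP//B3LYP-D3(BJ)/def2-SVP in the gas phase for the isobutyl member, 27.7 kcal/mol, is higher than that for the 2-methoxyphenyl member, 26.2 kcal/mol. In the calculation, the barrier in electronic energy above the separated molecules at ωB97M-V/def2-TZVP//B3LYP-D3(BJ)/def2-SVP in the gas phase of the 2-methoxyphenyl member lies 1.5 kcal/mol below that of the isobutyl member. The blind forecast of 3.0 kcal/mol for the gap by which the 2-methoxyphenyl member would lie below the other, both barriers taken in electronic energy above the separated molecules at ωB97M-V/def2-TZVP//B3LYP-D3(BJ)/def2-SVP in the gas phase, came out 1.5 kcal/mol too large, which counts as a hit.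

Now for the transition states themselves. The bond orders are of Wiberg's kind, in the IAO basis and the charges are IAO charges, at B3LYP-D3(BJ)/def2-SVP. The changed group stands on N5. The bond to ask about next is H6-N5, along with its partner O6-H6. At the transition state of the isobutyl member, O6-H6 and H6-N5 are about equally far along, and O6-H6 and H6-N5 are about equally far along at the transition state of the 2-methoxyphenyl member. Next, set H6-N5 beside the bond that carbon C4 receives. At the transition state of the isobutyl member, H1-C4 is less advanced than H6-N5, and H6-N5 is further along than H1-C4 at the transition state of the 2-methoxyphenyl member. For H1 itself, H1-C1 and H1-C4 are about equally far along at the transition state of the isobutyl member, and at the transition state of the 2-methoxyphenyl member, H1-C1 and H1-C4 are about equally far along. The transition state is central in both members. Looking across the reacting atoms, the two members are about the same in the mean share of their change in bond order that the four forming and breaking bonds have made, the charge on H1, the charge on C1, the charge on O6, the charge on H6, the charge on C4 and the synchronicity, all at the transition state. On N5, where the group was changed, the calculation has a charge of -0.25 e on N5 at the transition state of the isobutyl member, beside a charge of -0.23 e on N5 at the transition state of the 2-methoxyphenyl member.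

Now the two sides of the reaction: the reaction energy in electronic energy between the separate, relaxed molecules of the two sides at ωB97M-V/def2-TZVP//B3LYP-D3(BJ)/def2-SVP in the gas phase for the isobutyl member, 1.1 kcal/mol, is higher than that for the 2-methoxyphenyl member, -6.0 kcal/mol. Finally, there is a second pair of barriers: the barrier in electronic energy above the separated molecules at B3LYP-D3(BJ)/def2-SVP in the gas phase for the isobutyl member, 16.2 kcal/mol, is higher than that for the 2-methoxyphenyl member, 14.8 kcal/mol.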